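To the forecaster, the step would be a shift of a carbon substituent from nitrogen to the neighbouring carbon, joined to an attack of the alcohol oxygen on nitrogen and a handover of the proton around a ring. The forecaster reasoned that the nitrogen lone pair would be shared with the carbonyl group, so that the nitrogen should be a poor centre both for giving up a carbon and for taking on an alkoxy group. It reasoned that the pi system of the migrating vinyl carbon could bridge nitrogen and carbon, which should ease the migration somewhat. The proton handover from a neutral alcohol to a carbonyl oxygen was expected to add to the cost. From these costs the forecaster concluded that the barrier would be large. The forecaster judged the product to be a high-energy arrangement beside the two reactants, so the transition state was expected to be late. A late transition state should show the breaking bond from nitrogen to the vinyl carbon substantially stretched, and the proton would sit closer to the carbonyl oxygen than to the alcohol oxygen.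

The structures themselves set the task. The reactants are `C=[C:8](C)[N:1](C)[C:5](O)=[O:3]` and `C[OH:2]`, and the product is the single molecule `C=[C:8](C)[C:5](O)([OH:3])[N:1](C)[O:2]C`. Between the two pictures, C5-C8 forms, N1-O2 forms and O3-H2 forms, while N1-C8 breaks and O2-H2 breaks. The carbonyl bond C5-O3 drops to a single bond. The reacting atoms N1, O2, H2, O3, C5 and C8 make up a ring of six atoms at the saddle point.

The geometry comes next. The calculation places C5-C8 at 1.64 Å and N1-O2 at 2.08 Å and O3-H2 at 1.56 Å and N1-C8 at 2.11 Å and O2-H2 at 1.03 Å at the transition state. For the electronic description, the charges are IAO charges and the bond orders are of Wiberg's kind, in the IAO basis, at B3LYP-D3(BJ)/def2-SVP on the data set's geometries. The migrating carbon is described by two shares: N1-C8 has made 77% of its change in bond order at the transition state, and C5-C8 has made 74% of its change in bond order. The calculation gives an N1-C8 bond order of 0.25 and a C5-C8 bond order of 0.70. On the pair of bonds at C8: at the transition state, N1-C8 and C5-C8 are about equally far along. The proton is described by two further shares: O2-H2 has made 25% of its change in bond order at the transition state, and O3-H2 has made 24% of its change in bond order. On the pair of bonds at H2: O2-H2 and O3-H2 are about equally far along at the transition state. For the new bond at nitrogen, N1-O2 has made 35% of its change in bond order at the transition state. Setting the migration beside the proton handover, at the transition state, N1-C8 is further along than O2-H2. Over the whole set, the several forming and breaking bonds have made 47% of their change in bond order on average at the transition state. The calculation also assigns a C5-O3 bond order of 1.26.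

The question of height remains. For the convention, unless something else is named, an energy here is an electronic energy at B3LYP-D3/TZVP in the gas phase, and a barrier is counted from the separate reactants, each as the data set optimised it on its own. The energies are the RGD1 data set's own, at B3LYP-D3/TZVP; the set assigned the saddle point to this reaction with a trained classifier and reports no path followed from it at a DFT level; bond orders and charges are ours, at B3LYP-D3(BJ)/def2-SVP on the data set's geometries. The calculation gives an 88.6 kcal/mol barrier in electronic energy at B3LYP-D3/TZVP in the gas phase (above the separate reactants, each as the data set optimised it on its own). For the balance of the two sides it gives a reaction energy in electronic energy at B3LYP-D3/TZVP in the gas phase (between the molecules of the two sides, each as the data set optimised it on its own) that comes to 43.3 kcal/mol. For the back reaction it gives a reverse barrier of 45.3 kcal/mol in electronic energy at B3LYP-D3/TZVP in the gas phase (above the product as the data set optimised it on its own).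

The verdicts come item by item. On the barrier: the blind forecast of 60.0 kcal/mol for the barrier in electronic energy at B3LYP-D3/TZVP in the gas phase (above the separate reactants, each as the data set optimised it on its own) came out 28.6 kcal/mol too low. On the position of the saddle point: the blind forecast that the transition state would be late does not hold: the saddle point is central. On the forming bond to the proton: the blind forecast of 1.22 Å for O3-H2 at the transition state came out 0.34 Å too short. On the breaking bond at nitrogen: the forecast of 2.05 Å for N1-C8 came out 0.06 Å too short, which counts as a hit.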